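In the reaction as drawn, `C[C@:9]1(C2OCCO2)[CH2:7][O:1][C:8]1=O>>C[C:9](C1OCCO1)=[C:8]=O.[CH2:7]=[O:1]`, C9 carries a methyl group and a five-membered ring with two oxygen atoms, attached through the carbon that stands between those two oxygens; C7 is a methylene carbon; C8 carries a carbonyl oxygen; and O1 is bonded to C7 and C8. As drawn, from left to right, this step is a [2+2] cycloreversion of a beta-lactone to a ketene and a carbonyl compound.

The reactant `C[C@:9]1(C2OCCO2)[CH2:7][O:1][C:8]1=O` holds a four-membered ring that runs C9, C7, O1, C8 and back to C9. C9 bears no hydrogen: its four bonds go to C7, C8, the methyl carbon and the acetal carbon of the five-membered ring. These four groups are all different, and the drawing marks C9 as a stereocentre. C8 is the carbonyl carbon of the cyclic ester, with the ring oxygen O1 and the carbonyl oxygen both bonded to it.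

Two ring bonds that lie opposite each other break, C9-C7 and O1-C8. The other two ring bonds, C9-C8 and C7-O1, each rise to a double bond. No bond of the methyl group or of the five-membered ring changes, and no bond forms between atoms that were unbonded in the reactant. The four-membered ring is gone, and two molecules stand in its place. In the ketene `C[C:9](=[C:8]=O)C1OCCO1`, C9 is doubly bonded to C8 and bears the methyl group and the five-membered ring, and it is no longer a stereocentre. C7 and O1 make up formaldehyde, `[CH2:7]=[O:1]`, with the two hydrogens on C7.

Barriers from the reactant at its lowest located minimum, in electronic energy, in the gas phase, on geometries optimised at B3LYP-D3(BJ)/def2-SVP. The barrier of this step: 63.0 kcal/mol at M06-2X/def2-TZVP; 63.2 kcal/mol at ωB97M-V/def2-TZVP; the move, +0.2 kcal/mol. For that change the class's median is +0.7 kcal/mol over 161 steps computed alike; eight of ten lie between +0.1 kcal/mol and +1.6 kcal/mol; this step lies inside that span. What to allow for on a next step of this class computed alike: 0.9 kcal/mol around the barrier at M06-2X/def2-TZVP with the class's median added, as in eight of ten or more of these steps. For this step too the sum came within the allowance: 63.7 kcal/mol, 0.5 kcal/mol from its barrier at ωB97M-V/def2-TZVP.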